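How far along its path does the saddle point of this step lie, and where does the step stand among the others of its class?

The reactant `COC(=O)[C:10]1=[C:6](F)[O:1][C:4](=[O:8])[C:9]1=[O:2]` carries its groups on neighbouring ring atoms. C10 bears a methyl ester group, and C6, joined to C10 by the ring double bond, bears a fluorine atom. C6 is also bonded to the ring oxygen O1, which links it to C4. C4 carries O8 as a carbonyl group, and its other ring neighbour is C9. C9 carries O2 as a second carbonyl group and closes the ring back to C10. The two ring carbonyl groups thus stand side by side at C4 and C9, and the ester group stands on the ring carbon next to C9. Counted round, the ring has five members: four carbons and one oxygen.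

Written out, the step is `COC(=O)[C:10]1=[C:6](F)[O:1][C:4](=[O:8])[C:9]1=[O:2]>>COC(=O)[C:10]([C:6](F)=[O:1])=[C:9]=[O:2].[C-:4]#[O+:8]`. As drawn, from left to right, this step is a loss of carbon monoxide from a furan-2,3-dione to an alpha-oxoketene.

Two products stand on the right: the alpha-oxoketene `COC(=O)[C:10](=[C:9]=[O:2])[C:6](=[O:1])F` and carbon monoxide `[C-:4]#[O+:8]`. Two ring bonds must break, and both of them end at C4: O1-C4 breaks and C4-C9 breaks. The ring is thereby opened, and C4 and O8 leave as carbon monoxide, in which C4-O8 is drawn as a triple bond. Every other change falls on a bond that is already there. O1 keeps its bond to C6, and O1-C6 rises to a double bond, so C6 ends as the carbon of an acyl fluoride group. C10-C6 drops to a single bond. C9-C10 rises to a double bond, so C9 becomes the middle carbon of the ketene unit that runs from C10 through C9 to O2. C9-O2 is drawn as a double bond on both sides of the arrow. In the product, C10 bears the methyl ester group and the acyl fluoride group, and it is doubly bonded to C9. The fluorine stays on C6 and the ester group stays on C10 throughout.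

Counted from the minimum at the reactant end of the path, the energies are electronic, at B3LYP-D3(BJ)/def2-SVP in the gas phase; how far a bond has come is measured by the share made of its change in Wiberg bond order from end to end of the path. 15.8 kcal/mol is the barrier, +1.8 kcal/mol the reaction energy. The saddle point has O1-C4 at 2.11 Å (bond order 0.20) and C4-C9 at 1.97 Å (bond order 0.44). 64%: so far, on the mean, the two breaking bonds have come at the saddle point; over 158 steps of the class, computed alike, the median is 69%, and the middle eight tenths run from 65% to 74%: this step lies at the lower edge of that span, within a point of its end. These steps split at their median reaction energy, +18.8 kcal/mol: the less uphill half has its saddle points at a median of 67%, the other half at 72%: in this class the bonds have come less far at the saddle points of the less uphill steps; this step is of the less uphill half. Beside two other classes computed alike, from the most downhill on, each with its median reaction energy and the median of how far the bonds have come at its saddle points: 65 steps of the kind a loss of carbon dioxide from a dioxazolone to an isocyanate (the Lossen type): -46.0 kcal/mol, 45%; 43 steps of the kind a 4 pi electrocyclic ring closure of a pentadienyl cation: -19.5 kcal/mol, 29%; this step's own class, 158 steps: +18.8 kcal/mol, 69%. In 78 of every 100 steps of this step's class the bond that stands in O1-C4's place is further along at the saddle point than the one in C4-C9's, in 0 the other way round; in 22 the two are level or no call can be made; in this step O1-C4 is the further along. In this step's class the bonds have come within 5 points of the class's median in eight of ten or more of the steps: so much to allow for on a next step of the class; less far the less uphill that next step is. On the same geometries the more reliable ωB97M-V/def2-TZVP gives this step a reaction energy of -4.1 kcal/mol. In electronic energy the step is therefore downhill, not uphill. At ωB97M-V/def2-TZVP the median reaction energy for this step's class would be about +12 kcal/mol in place of +18.8 kcal/mol.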